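The forecaster could see the drawn structures and the bonds that change, and it could see no number of the calculation: no energy, no length, no charge. The drawing it had was `CN(C)C(=O)[N-:4]/[N+:6](C)=[N:1]/C.Cl[C:2]#[CH:7]>>CN(C)C(=O)[N:4]1[N:6](C)[N:1](C)[C:2](Cl)=[CH:7]1`.

The step drawn here, read from left to right, is a 1,3-dipolar cycloaddition of an azimine to an alkyne.

Partner A is `C/[N:1]=[N+:6](\C)[N-:4]C(=O)N(C)C`, which bears N1, N4 and N6, and partner B is `[CH:7]#[C:2]Cl`, which bears C2 and C7. In partner A three nitrogens stand in a row. N4 carries the formal negative charge and a carbonyl group that also bears a dimethylamino group. N6 in the middle carries the formal positive charge and a methyl group. N1 carries a methyl group and is drawn with a double bond to N6. In partner B a triple bond joins C2, which bears the chlorine, to C7, which bears the hydrogen. Two bonds form, N1-C2 and N4-C7, and they close a five-membered ring of N1, N6, N4, C7 and C2. N1-N6 drops to a single bond, and C2-C7 is drawn double in the product.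

What might the two new bonds look like at the transition state? The forecaster reasoned that N4 would be the more nucleophilic end of partner A because it bears the formal negative charge. It reasoned that C7 would be the carbon most open to attack and that N1 would be a less nucleophilic azo-type nitrogen. It expected N4-C7 to be the more advanced bond. N1-C2 should then be the longer of the two.

How high might the barrier be? The forecaster argued that an azimine should be a fairly reactive partner and that partner B should have a low-lying pi system. From these two points the forecaster inferred a value for the barrier above the complex of the two partners.

And the look of the transition state as a whole? The forecaster pictured the ring as only partly closed and the alkyne as still largely linear. It concluded that the transition state should be central.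

The calculation locates a saddle point with a single imaginary frequency of 370i cm-1, and there the reacting atoms form a ring of five atoms. What are the two distances in it? The optimised structure has an N4-C7 distance of 2.14 Å at the transition state. The forecast of 2.15 Å for N4-C7 came out 0.01 Å too long, which counts as a hit. The other forming bond comes in with an N1-C2 distance of 2.17 Å. The forecast of 2.45 Å for N1-C2 came out 0.28 Å too long. The path closes with an N1-C2 distance of 1.41 Å at the product end of the path and an N4-C7 distance of 1.42 Å.

Next comes the cost of reaching that geometry. What follows is free energy (harmonic, 1 atm) at ωB97M-V/def2-TZVP on geometries from B3LYP-D3(BJ)/def2-SVP in the gas phase wherever nothing else is named, with each barrier counted from the complex of the two partners. The first look goes to the two partners, each bent into its saddle-point shape: the electronic distortion energy of partner A at B3LYP-D3(BJ)/def2-SVP in the gas phase, 8.3 kcal/mol, is smaller than that of partner B, 13.3 kcal/mol. Set against that stands an electronic interaction energy of -12.9 kcal/mol between the two distorted partners at the transition state at B3LYP-D3(BJ)/def2-SVP in the gas phase.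

Now the free energy above the complex. With the saddle point and the minima on both sides kept as optimised at B3LYP-D3(BJ)/def2-SVP, the barrier in free energy (harmonic, 1 atm) above the complex of the two partners in the gas phase comes to 18.8 kcal/mol at B3LYP-D3(BJ)/def2-SVP, 19.9 kcal/mol at B3LYP/6-31G(d), 17.2 kcal/mol at PBE0-D3(BJ)/def2-SVP, 22.6 kcal/mol at ωB97X-D/6-311+G(d,p) and 22.4 kcal/mol at ωB97M-V/def2-TZVP. The blind forecast of 22.0 kcal/mol for the barrier in free energy (harmonic, 1 atm) above the complex of the two partners at ωB97M-V/def2-TZVP//B3LYP-D3(BJ)/def2-SVP in the gas phase came out 0.4 kcal/mol too low, which counts as a hit. Beyond the saddle point the step as a whole carries a reaction energy of -44.4 kcal/mol in free energy (harmonic, 1 atm) between the minima at the two ends of the path at ωB97M-V/def2-TZVP//B3LYP-D3(BJ)/def2-SVP in the gas phase.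

Which way does charge move between the partners? Charges are IAO charges and bond orders are Wiberg bond orders in the IAO basis, at B3LYP-D3(BJ)/def2-SVP. On the orbitals, the gap from the HOMO of partner A to the LUMO of partner B at B3LYP-D3(BJ)/def2-SVP, 7.0 eV, is larger than the gap from the HOMO of partner B to the LUMO of partner A at B3LYP-D3(BJ)/def2-SVP, 5.8 eV. At the saddle point, partner A has given up 0.08 e of charge at the transition state, and partner B has taken up 0.08 e of charge at the transition state.

How far have the bonds come at the saddle point? On the two new bonds, the bond order of N1-C2 at the transition state, 0.32, and that of N4-C7, 0.32, are about the same. The two forming bonds have made 30% of their change in bond order on average at the transition state. The bonds already present in the partners show a C2-C7 bond order of 2.43, an N1-N6 bond order of 1.36 and an N6-N4 bond order of 1.25. Along the path the bonds change in one stage, and along the path N4-C7 and N1-C2 change together. The calculation puts the step at a synchronicity of 0.97 at the transition state.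

The blind forecast that the transition state would be central does not hold: this is an early transition state.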